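`C/[C:7](=[CH:4]/[CH:9]=[N:5]/C1CC1)[O:8][SiH:2](C)C>>C[C:7](/[CH:4]=[CH:9]\[N:5](C1CC1)[SiH:2](C)C)=[O:8]`

`CC/[N:5]=[CH:9]/[CH:4]=[C:7](/C)[O:8][SiH:2](C)C>>CC[N:5](/[CH:9]=[CH:4]\[C:7](C)=[O:8])[SiH:2](C)C`

The two reactions shown share their class: either one, taken from left to right as drawn, is a 1,5-shift of a silyl group from oxygen to nitrogen.

Both members share one backbone: a chain of five atoms, O8, C7, C4, C9 and N5, with a methyl group on C7 and a dimethylsilyl group built around Si2. The left-hand side of each reaction has the silyl group on the oxygen end of the chain, and the nitrogen end is double-bonded to its neighbouring carbon. The right-hand side has the silyl group on the nitrogen end, and the oxygen end is a carbonyl. For both members, N5-Si2 forms and O8-Si2 breaks. In the same step C7-O8 rises to a double bond and C9-C4 rises to a double bond, while N5-C9 drops to a single bond and C4-C7 drops to a single bond. The one group that differs is the group on N5: a cyclopropyl ring in the cyclopropyl member, an ethyl group in the ethyl member. It sits on N5 on both sides, bonded directly to an atom whose bonds change: on the left-hand side N5 holds that group and C9, on the right-hand side that group, C9 and Si2.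

Right-hand side less left-hand side, taken between the reactant and the product, each at its lowest located minimum: that is either member's reaction energy; neither the kind of energy nor the level changes: each number is an electronic reaction energy at B3LYP-D3(BJ)/def2-SVP; reactants and products keep their gas-phase structures, and the solvent model is applied to these in a single-point calculation; two reaction energies within 1.0 kcal/mol of each other are too close to call; otherwise the more negative one is named as the lower. Taken in the gas phase, the reaction energy is 0.0 kcal/mol in the cyclopropyl member's case and -2.1 kcal/mol in the ethyl member's: the ethyl member is lower in reaction energy by 2.1 kcal/mol. The cyclopropyl member's reaction energy in a conductor-like polarizable continuum model of acetonitrile amounts to -1.1 kcal/mol, the ethyl member's to -3.6 kcal/mol, so that the ethyl member lies 2.5 kcal/mol lower. The difference, the ethyl member's reaction energy less the cyclopropyl member's, is what a formal exchange would cost or give: the ethyl member's reaction forwards together with the cyclopropyl member's backwards. As the medium changes, the cyclopropyl member's reaction energy shifts by -1.1 kcal/mol, the ethyl member's by -1.5 kcal/mol; the difference reads -2.1 kcal/mol in the gas phase and -2.5 kcal/mol in the conductor-like model of acetonitrile and so changes by 0.4 kcal/mol. Within the class (32 counted pairs from 35 reactions), signs aside, the median is 1.1 kcal/mol for a reaction energy's shift and 0.7 kcal/mol for a difference's change, and 1.5 kcal/mol bounds the change in eight pairs out of ten; for the 20 pairs that can be ranked in the gas phase, the ranking in the conductor-like model of acetonitrile is the same in 17, reversed in none and too close to call in 3; that count includes this pair. In the case of one more pair from this class, estimate the difference in the conductor-like model of acetonitrile by the one in the gas phase; eight times out of ten the two lie within 1.5 kcal/mol; of the 20 ranked pairs the ranking survives in 17; for a single reaction energy the median shift is 1.1 kcal/mol, above the difference's 0.7 kcal/mol yet under two times that; agreement between the two settings is counted; the accuracy of the continuum model is a separate matter. In this pair the difference changes by 0.4 kcal/mol, within the rule's 1.5 kcal/mol; the ranking is the same both times: the ethyl member lies lower in the gas phase and in the conductor-like model of acetonitrile.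

How often such an estimate holds was counted on some computed cases of the class; for further cases it may hold less often.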